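A: Start with the structure, `[H]/[N:8]=[NH+:6]/[C-:4](N=C(C)C)[CH3:7]`. C4 is drawn with a negative formal charge and carries three neighbours: the methyl carbon C7, the nitrogen of an isopropylidene imine group, and N6. N6 is drawn positive, bears a hydrogen, and is doubly bonded to N8, the terminal nitrogen, which has one hydrogen of its own.

B: And the product?

A: `CC(C)=N[C:4]([NH:6][NH2:8])=[CH2:7]`. H7 has left the methyl carbon and sits on the terminal nitrogen. C7-H7 breaks and N8-H7 forms. C4-C7 rises to a double bond, N6-N8 drops to a single bond, and the formal charges on C4 and N6 are gone. The imine group on C4 is drawn the same on both sides.

B: Which atoms does the hydrogen have to bridge?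

A: Count along the chain: H7, C7, C4, N6, N8. At the saddle point the reacting atoms form a ring of five atoms.

B: Then the question is how high the climb is, and where the geometries come from.

A: On conventions, energies are given in electronic energy at B3LYP-D3(BJ)/def2-SVP in the gas phase, unless something else is named, and a barrier is counted from the minimum at the reactant end of the path. The saddle point and the minima on both sides were optimised there; every other level is a single point on those structures. The calculation gives a barrier of 29.2 kcal/mol in electronic energy above the minimum at the reactant end of the path at B3LYP-D3(BJ)/def2-SVP in the gas phase.

B: What does the dispersion term contribute?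

A: The calculation also gives a barrier of 29.4 kcal/mol in electronic energy above the minimum at the reactant end of the path at B3LYP/def2-SVP//B3LYP-D3(BJ)/def2-SVP in the gas phase. By the calculation, at B3LYP-D3(BJ)/def2-SVP, in electronic energy, the D3(BJ) dispersion term moves the barrier, counted from the minimum at the reactant end of the path, by 0.2 kcal/mol, which counts as about the same.

B: Where does the product end lie at these two levels?

A: The calculation gives a reaction energy in electronic energy between the minima at the two ends of the path at B3LYP-D3(BJ)/def2-SVP in the gas phase that comes to -1.6 kcal/mol. Beside it stands a reaction energy in electronic energy between the minima at the two ends of the path at B3LYP/def2-SVP//B3LYP-D3(BJ)/def2-SVP in the gas phase that comes to -1.4 kcal/mol.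

B: Now the next level by name. How high is the barrier there?

A: The calculation gives a barrier of 28.7 kcal/mol in electronic energy above the minimum at the reactant end of the path at M06-2X/def2-TZVP//B3LYP-D3(BJ)/def2-SVP in the gas phase. Against the geometry's own level, in electronic energy in the gas phase, the change from B3LYP-D3(BJ)/def2-SVP to M06-2X/def2-TZVP//B3LYP-D3(BJ)/def2-SVP moves the barrier, counted from the minimum at the reactant end of the path, by 0.6 kcal/mol, which counts as about the same.

B: And its reaction energy?

A: The calculation gives a reaction energy in electronic energy between the minima at the two ends of the path at M06-2X/def2-TZVP//B3LYP-D3(BJ)/def2-SVP in the gas phase that comes to -8.3 kcal/mol.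

B: One level remains. What does it say about the two ends of the path?

A: It gives a reaction energy in electronic energy between the minima at the two ends of the path at ωB97M-V/def2-TZVP//B3LYP-D3(BJ)/def2-SVP in the gas phase that comes to -10.3 kcal/mol.

B: And the barrier?

A: There the calculation gives a barrier of 26.8 kcal/mol in electronic energy above the minimum at the reactant end of the path at ωB97M-V/def2-TZVP//B3LYP-D3(BJ)/def2-SVP in the gas phase.

B: How does that stand against the geometry's own level?

A: By the calculation, in electronic energy in the gas phase, the change from B3LYP-D3(BJ)/def2-SVP to ωB97M-V/def2-TZVP//B3LYP-D3(BJ)/def2-SVP lowers the barrier, counted from the minimum at the reactant end of the path, by 2.4 kcal/mol.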